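`CC(C)C[C@@H]1C[C@H:3]2[N:4]=[N:5][C@@H:2]1[CH:7]=[N:8]2`

Look at what sits on the reacting atoms, and keep your eye on C2 and C3. C2 carries N5, C7 and the ring carbon with the isobutyl group. C3 carries N4, N8 and a ring methylene. In the reactant `CC(C)C[C@@H]1C[C@@H:3]2[N:8]=[CH:7][C@H:2]1[N:5]=[N:4]2` these two carbons are the bridgeheads, and three bridges of two atoms each join them: N4 and N5, C7 and N8, and the pair of ring carbons with the isobutyl group on one of them.

What must happen in this step? C2-N5 breaks, N4-C3 breaks, and N4 and N5 leave as dinitrogen, `N#N`. C2-C7 rises to a double bond, C3-N8 rises to a double bond, and N8-C7 drops to a single bond, which leaves the ring of `CC(C)C[C@H]1C=CN=CC1`.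

How high is the saddle point of this step? And when you say "the barrier", which number do you mean, in which kind of energy, counted from where?

Here is our convention: the level is ωB97M-V/def2-TZVP//B3LYP-D3(BJ)/def2-SVP in the gas phase and the energies are given in electronic energy, unless something else is named; a barrier is counted from the reactant at its lowest located minimum. The calculation gives this step an 11.5 kcal/mol barrier in electronic energy above the reactant at its lowest located minimum at ωB97M-V/def2-TZVP//B3LYP-D3(BJ)/def2-SVP in the gas phase.

What does zero-point energy do? Counting it, you have a 9.5 kcal/mol barrier in electronic energy with zero-point energy above the reactant at its lowest located minimum at ωB97M-V/def2-TZVP//B3LYP-D3(BJ)/def2-SVP in the gas phase. And enthalpy? Here the step has a 9.7 kcal/mol barrier in enthalpy above the reactant at its lowest located minimum at ωB97M-V/def2-TZVP//B3LYP-D3(BJ)/def2-SVP in the gas phase.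

And the next kind along? Take the harmonic treatment first, and the step has a 9.3 kcal/mol barrier in free energy (harmonic, 1 atm) above the reactant at its lowest located minimum at ωB97M-V/def2-TZVP//B3LYP-D3(BJ)/def2-SVP in the gas phase. The free energy of activation is what separates the saddle point from the reactant state in that kind of energy. Going from electronic energy to free energy (harmonic, 1 atm) at B3LYP-D3(BJ)/def2-SVP in the gas phase lowers the barrier, counted from the reactant at its lowest located minimum, by 2.2 kcal/mol.

Does the treatment of the low modes change the number? With the low modes after Grimme, the calculation has a 9.3 kcal/mol barrier in free energy (low modes after Grimme, 1 atm) above the reactant at its lowest located minimum at ωB97M-V/def2-TZVP//B3LYP-D3(BJ)/def2-SVP in the gas phase.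

And the standard state? Switch to the molar one, and the harmonic treatment comes to a 9.3 kcal/mol barrier in free energy (harmonic, 1 M) above the reactant at its lowest located minimum at ωB97M-V/def2-TZVP//B3LYP-D3(BJ)/def2-SVP in the gas phase. The low modes after Grimme come to a 9.3 kcal/mol barrier in free energy (low modes after Grimme, 1 M) above the reactant at its lowest located minimum at ωB97M-V/def2-TZVP//B3LYP-D3(BJ)/def2-SVP in the gas phase.

One last question: from where do you count? This step starts from one molecule, with no second partner. All the barriers so far stand on the reactant at its lowest located minimum. The path of the step has a minimum at its reactant end, a starting point of its own, and from there the calculation has an 11.4 kcal/mol barrier in electronic energy above the minimum at the reactant end of the path at ωB97M-V/def2-TZVP//B3LYP-D3(BJ)/def2-SVP in the gas phase.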